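Student: In this allyl vinyl ether, which bonds change, and how do they change along the way?

Tutor: Start with the ring of atoms in which everything happens. Trace the chain in `C1CC1/[CH:8]=[CH:4]\[O:3][CH2:7][CH:5]=[CH2:9]`: C8 is double-bonded to C4, C4 is bonded to O3, O3 to C7, C7 to C5, and C5 is double-bonded to C9. That is a chain of six atoms, with C8 at one end and C9 at the other. In the transition state the reacting atoms form a ring of six atoms, and its shape is a chair. The cyclopropyl group hangs on C8 and stays as it is.

Now compare with the product, `C1CC1[C@@H:8]([CH2:9][CH:5]=[CH2:7])[CH:4]=[O:3]`. C8-C9 forms, and O3-C7 breaks. The four bonds in between shift as well. C4-O3 rises to a double bond, which gives the aldehyde. C7-C5 rises to a double bond, which gives the new terminal alkene. C8-C4 drops to a single bond, and C5-C9 drops to a single bond. C8 now carries four different groups and has become a stereocentre.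

The drawings leave three questions open. Where on the path does the transition state lie? How high is the barrier? And do C8-C9 and O3-C7 change at one pace, or does one of them go before the other?

Two conventions are needed for the walk along the path. On the energies: unless something else is named, an energy here is an electronic energy at B3LYP-D3(BJ)/def2-SVP in the gas phase, and a barrier is counted from the minimum at the reactant end of the path. On the bonds: charges are IAO charges and bond orders are Wiberg bond orders in the IAO basis.

Begin close to the reactant end and look at the two ends of the chain, C8 and C9, and at the link from the oxygen to the allyl carbon. In the calculation, 4% into the stretch of the path in which the bonds change, the electronic energy at B3LYP-D3(BJ)/def2-SVP in the gas phase stands at 12.1 kcal/mol above the minimum at the reactant end of the path; C8-C9 is 2.72 Å long (bond order 0.04), O3-C7 is 1.50 Å long (0.86).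

Next, look for the top of the energy profile. The computed path says that the transition state comes at 39% of the stretch of the path in which the bonds change. The height found there is a barrier in electronic energy above the minimum at the reactant end of the path at B3LYP-D3(BJ)/def2-SVP in the gas phase that comes to 25.4 kcal/mol. A single-point energy on the same geometry yields a barrier in electronic energy above the minimum at the reactant end of the path at ωB97M-V/def2-TZVP//B3LYP-D3(BJ)/def2-SVP in the gas phase that comes to 31.1 kcal/mol.

Then go a little beyond the top and look again at the same two bonds, asking which of them keeps what bond order and how long each one is. There, 49% into the stretch of the path in which the bonds change, the electronic energy at B3LYP-D3(BJ)/def2-SVP in the gas phase stands at 24.3 kcal/mol above the minimum at the reactant end of the path; C8-C9 is 2.31 Å long (bond order 0.39), O3-C7 is 2.07 Å long (0.29).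

You can set this point beside the one near the reactant end yourself and read off what each bond has done in between.

That leaves the question of sequence. A useful mark for each bond is the place on the path where its change is halfway done. For the new carbon-carbon bond, C8-C9 is half changed at 56% of the stretch of the path in which the bonds change. For the bond from oxygen to the allyl carbon, O3-C7 is half changed at 35% of that stretch. As for the sequence over the whole walk, along the path C8-C9 lags behind O3-C7.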